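`[CH2:8]=[S+:5][O-:6].C[C:9](C)=[CH:4]C(F)(F)F`

Bonds C8-C4 and O6-C9 have to be made in `[CH2:8]=[S+:5][O-:6].C[C:9](C)=[CH:4]C(F)(F)F>>C[C:9]1(C)[O:6][S:5][CH2:8][C@@H:4]1C(F)(F)F`, and what has to be broken?

As drawn, from left to right, this step is a 1,3-dipolar cycloaddition of a sulfine (a thiocarbonyl oxide) to an alkene.

As drawn, no pair of bonded atoms comes apart. C8-S5 drops to a single bond, and C4-C9 drops to a single bond.

Which molecules meet here? The sulfine `[CH2:8]=[S+:5][O-:6]` is a chain of three heavy atoms: the methylene carbon C8, then S5 with a formal positive charge, then O6 with a formal negative charge. The alkene `C[C:9](C)=[CH:4]C(F)(F)F` has two methyl groups on C9, while C4 carries one hydrogen and the trifluoromethyl group.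

What stands at each end of the new bonds? C8-C4 joins the methylene carbon to the carbon bearing the trifluoromethyl group. O6-C9 joins the oxygen to the carbon bearing the two methyl groups.

What comes out? The product side holds one neutral molecule, `C[C:9]1(C)[O:6][S:5][CH2:8][C@@H:4]1C(F)(F)F`, with a five-membered ring of C9, O6, S5, C8 and C4. The formal charges on S5 and O6 are gone. C4 is a stereocentre, drawn with one configuration; C9, with its two methyl groups, is none.

A reaction energy is the difference between the separate, relaxed molecules of the two sides; all energies are electronic energies in the gas phase; both levels are run on one set of geometries, from B3LYP-D3(BJ)/def2-SVP.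

For this step the calculation gives a reaction energy of -40.1 kcal/mol at B3LYP/def2-SVP and of -48.2 kcal/mol at B3LYP-D3(BJ)/def2-SVP: the reaction energy shifts by -8.1 kcal/mol.

Over 512 counted steps of this class, the median shift is -9.6 kcal/mol and eight of ten fall between -11.6 kcal/mol and -7.4 kcal/mol; among those counted, this step lies inside that span.

As to a further step of the class, the estimate of the reaction energy at B3LYP-D3(BJ)/def2-SVP is the value at B3LYP/def2-SVP less 9.6 kcal/mol, usually to within 2.2 kcal/mol, as far as that span reaches from the median; that margin is on the change of level alone.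

Applied to this step, the rule turns -40.1 kcal/mol into -49.7 kcal/mol (less 9.6 kcal/mol); the value computed at B3LYP-D3(BJ)/def2-SVP is -48.2 kcal/mol, 1.5 kcal/mol away, inside the margin.

How often such an estimate holds was counted on some computed cases of the class; for further cases it may hold less often.

Oxidised sulfur needs a larger basis than def2-SVP. B3LYP-D3(BJ)/def2-SVP puts this step's reaction energy too low: on the same geometries ωB97M-V/def2-TZVP gives -38.6 kcal/mol.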